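`C[Si](C)(C)/[CH:3]=[CH:9]/[CH2:7][SiH:2](C)C>>C[Si](C)(C)[C@H:3]([SiH:2](C)C)[CH:9]=[CH2:7]`

`CC(C)C/[CH:3]=[CH:9]/[CH2:7][SiH:2](C)C>>CC(C)C[C@H:3]([CH:9]=[CH2:7])[SiH:2](C)C`

The two reactions drawn here belong to one class: read from left to right, each is a 1,3-silyl shift of an allylsilane.

The single change between the two structures is the group on C3: a trimethylsilyl group in the trimethylsilyl member, an isobutyl group in the isobutyl member. The rest of the two reactants is drawn alike. Each reactant is an allylsilane whose three-carbon chain runs C7, C9, C3, with a double bond between C9 and C3. C7 is a methylene carbon, and it carries Si2, a silicon atom bearing two methyl groups and one hydrogen. The trimethylsilyl member holds a second silicon atom, bonded directly to C3; in the isobutyl member, C3 is bonded to the methylene carbon of the isobutyl group. In both reactions the Si2-C3 bond forms and the Si2-C7 bond breaks, while C9-C3 drops to a single bond and C7-C9 rises to a double bond. The varied group sits directly on a reacting atom: C3, the carbon on which the new bond to Si2 forms. Each product has a terminal vinyl group, C9 double-bonded to the methylene carbon C7, attached to C3, and C3 is a stereocentre bearing hydrogen, the dimethylsilyl group around Si2 and the varied group.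

Which barrier is the lower is said only for gaps over 1.0 kcal/mol; both kinds of energy rest on the geometries computed at B3LYP-D3(BJ)/def2-SVP, and the harmonic frequencies are computed there too; the barriers are given at B3LYP-D3(BJ)/def2-SVP, in the gas phase, all of them; for either member a barrier is the height above the reactant at its lowest located minimum; 298.15 K and 1 atm, ideal gas, are the conditions of the free energies.

For the trimethylsilyl member the barrier in electronic energy is 48.4 kcal/mol, for the isobutyl member it is 51.3 kcal/mol: the trimethylsilyl member has the lower barrier, by 2.9 kcal/mol.

In free energy the calculation gives 49.0 kcal/mol for the trimethylsilyl member and 51.3 kcal/mol for the isobutyl member; between the two lies a gap of 2.3 kcal/mol, the trimethylsilyl member being the lower.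

The barriers move by +0.6 kcal/mol for the trimethylsilyl member and by 0.0 kcal/mol for the isobutyl member between electronic energy and free energy: the gap (the isobutyl member's barrier less the trimethylsilyl member's) goes from +2.9 kcal/mol to +2.3 kcal/mol and so moves by 0.6 kcal/mol.

Taking the counted pairs of the class together, 245 pairs of 186 reactions, by size, the median move is 0.4 kcal/mol for a barrier and 0.3 kcal/mol for a gap, and eight gaps of ten move by 0.6 kcal/mol or less; of the 158 pairs whose gap is called in electronic energy, the order in free energy is the same in 145, the reverse in none and too close to call in 13; this pair is among those counted.

Should a further pair of this class come up, the estimate of the gap in free energy is the gap in electronic energy, to within 0.6 kcal/mol in eight cases of ten; against a gap's 0.3 kcal/mol, a barrier's own median move is 0.4 kcal/mol: more, but not twice as much; none of these numbers says how accurate the harmonic treatment is.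

For this pair the gap's move is 0.6 kcal/mol: within the 0.6 kcal/mol that covers eight cases of ten; the order of the two holds, with the trimethylsilyl member the lower in electronic energy as in free energy.

How often such an estimate holds was counted on some computed cases of the class; for further cases it may hold less often.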